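The forecaster saw the drawn structures and the bonds that change, and it saw no computed number. The step as drawn is `c1c(OC)ccc(c1)C[N:1]1Cc2n(CC1)cc(c(c2)=O)O.C(=C)[CH2:5][Br:2]>>C=C[CH2:5][N@@+:1]1(Cc2ccc(OC)cc2)CCn2cc(O)c(=O)cc2C1.[Br-:2]`. The step is a substitution of halide by a tertiary amine. In the substrate N1 is a ring nitrogen with three bonds to carbon, and one of these carbons belongs to the methoxybenzyl group. In the allyl bromide, Br2 is bonded to the methylene carbon C5, which carries the vinyl group. N1-C5 forms and C5-Br2 breaks, and the two neutral reactants give a cation with a formal positive charge on N1, together with a bromide anion.

From these structures the forecaster reasoned that the growing separation of charge between two neutral partners would raise the barrier. It reasoned that the vinyl group beside C5 would lower the barrier, and that the groups around N1 would raise it somewhat. The forecaster thought that the fused ring would slightly weaken N1 as a nucleophile. It argued that the polar ring might also offer some help to the growing positive charge. The forecaster expected C5-Br2 to be strongly stretched at the saddle point, and it expected N1-C5 to be clearly longer than a finished bond but well developed. It guessed one figure for the barrier, and it guessed one length for each of the two bonds.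

The structures and energies were computed with a neural network potential, OrbMol v2. Barriers count from the two partners' complex, as gas-phase free energy (298 K, 1 atm, Grimme's treatment of low modes), save where noted.

Now the height of the step. The calculation arrives at a 33.2 kcal/mol barrier. The blind forecast of 20.0 kcal/mol for the barrier lies 13.2 kcal/mol under the calculated value. A single initial conformer underlies the barrier.

Bond orders (Wiberg) and charges were taken from GFN2-xTB. The forming bond comes next. The computed saddle point has N1-C5 of length 1.95 Å at the saddle point. The forecast of 2.12 Å for N1-C5 is 0.17 Å longer than the calculated value. Beside this length stands an N1-C5 bond order of 0.37, and the product shows N1-C5 measuring 1.52 Å at the end of the path.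

For the breaking bond, the reactant shows a C5-Br2 length of 1.96 Å in the path's first minimum. At the transition state the computed structure has a C5-Br2 bond order of 0.43 at the transition state and C5-Br2 at 2.59 Å at the transition state. The forecast of 2.48 Å for C5-Br2 is 0.11 Å shorter than the calculated value. The potential imitates ωB97M-V/def2-TZVPD.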